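Let us begin with what the forecaster had on the desk. What could it see? You get the same list: the structures, the bonds that change, the level, the medium and the question asked. What could it not see? Any number from the calculation. So you should start where it started, with the drawing.

`S1C[CH:4][N:7]=[C:8]1c1ccc2cccc(O)c2n1.N#C[CH:6]=[CH2:3]>>[CH:6]([CH2:3][C@@H:4]1[N:7]=[C:8](SC1)c1nc2c(cc1)cccc2O)C#N`

As drawn, the step is an addition of a carbon radical to an alkene bearing an acceptor group.

Read the labels with me. In the substrate, a five-membered ring holds sulfur, C8, N7, C4 and one further carbon. C8 carries the hydroxyquinoline ring, and C4 is the radical centre as drawn. In the acrylonitrile, C3 is the terminal alkene carbon and C6 bears the cyano group. In the product, C4-C3 is a new bond, C3-C6 becomes a single bond, and C6 carries the odd electron.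

What would you make of that with no computer at hand? The forecaster reasoned that the attacking radical would be strongly stabilised, since the spin should spread from C4 through N7 to C8 and on into the sulfur and the hydroxyquinoline ring. It argued that addition would give up this delocalisation and gain only the stabilisation of a radical next to a cyano group. The forecaster expected the new carbon-carbon sigma bond, formed at the expense of a pi bond, to make the step only mildly exothermic. The forecaster judged C4 electron-rich and acrylonitrile a good acceptor, so charge transfer should lower the barrier somewhat. The forecaster assumed that the two partners would lie fairly well bound through dispersion, and that this binding would add to the apparent barrier. The forecaster inferred its figure for the barrier from these expectations.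

And the forming bond? The forecaster reasoned that a less exothermic addition should have a somewhat later transition state than a reactive alkyl radical would have. The forecaster judged the length of C4-C3 from that expectation.

Now you can open the calculation. Barriers start from the two partners' complex, as gas-phase electronic energy. OrbMol v2 (a neural network potential) produced both energies and geometries.

What does the step give in energy? This step has a -5.2 kcal/mol reaction energy from the first minimum to the last. And how high is the climb? The step faces a barrier that comes to 17.8 kcal/mol. The blind guess of 14.0 kcal/mol for the barrier ended up 3.8 kcal/mol too low. Only one starting arrangement and conformer of the partners was followed.

Turn now to the geometry, and set the pictures side by side. On the left of the arrow you find C3-C6 measuring 1.33 Å at the path's start, an N7-C4 distance of 1.29 Å at the reactant end and a C8-N7 distance of 1.36 Å at the start of the path. On the right of the arrow you find C3-C6 of length 1.49 Å at the end of the path, an N7-C4 distance of 1.46 Å at the product end of the path and a C8-N7 distance of 1.27 Å at the end of the path. The new bond in that picture shows C4-C3 of length 1.55 Å at the product end of the path. Between these two pictures stand a C3-C6 distance of 1.37 Å at the saddle point, an N7-C4 distance of 1.37 Å in the transition state and a C8-N7 distance of 1.30 Å at the transition state. What about the forming bond? That picture shows C4-C3 measuring 2.12 Å at the saddle point. The forecast of 2.22 Å for C4-C3 came out 0.10 Å too long. The potential was trained to match ωB97M-V in def2-TZVPD.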